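A: Take `C[C:1]1(C)[C:9](=O)[O:4][C@H:3]1c1ccccc1Cl>>C[C:1](C)=[C:9]=O.Clc1ccccc1[CH:3]=[O:4]`: C1-C3 and O4-C9 have to break, C1-C9 rises to a double bond and C3-O4 rises to a double bond, and no atom pair gets a bond that it lacks in the reactant.

B: So nothing new is joined. What does the ring look like?

A: The reactant `C[C:1]1(C)[C:9](=O)[O:4][C@H:3]1c1ccccc1Cl` is a lactone with a four-membered ring, made of three carbons and one oxygen. Going round it, C1 is joined to C9, C9 to O4, O4 to C3, and C3 back to C1.

B: What does each ring atom carry?

A: C1 bears two methyl groups. C9 is the carbonyl carbon, with an oxygen outside the ring. O4 bears nothing beyond its two ring bonds. C3 bears one hydrogen and the ortho-chlorophenyl group, and it is a stereocentre as drawn.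

B: And the two bonds that break, how do they stand to each other?

A: C1-C3 and O4-C9 share no atom, so losing both divides the ring into two fragments, one holding C1 and C9, the other holding C3 and O4.

B: Which molecules are those fragments?

A: One is the ketene `C[C:1](C)=[C:9]=O`, where C1 keeps both methyl groups and C9 keeps its carbonyl oxygen. The other is the aldehyde `[O:4]=[CH:3]c1ccccc1Cl`, where C3 keeps its hydrogen and its aryl group. C3 is no stereocentre in the aldehyde.

B: And the aromatic ring?

A: Its bonds stand on no list of change, and the chlorine stays on it on both sides of the arrow.

B: One molecule gives two, then. How high is the climb to that cleavage?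

A: Energies are electronic, at B3LYP-D3(BJ)/def2-SVP; the barrier is counted from the minimum at the reactant end of the path; each number in a solvent rests on single points at the gas-phase geometries and is set against the gas phase; 0.5 kcal/mol or less counts as about the same.

B: For this ring cleavage the calculation finds a barrier of 53.4 kcal/mol in the gas phase.

A: The conductor-like model raises the barrier by 0.7 kcal/mol in acetonitrile and raises it by 0.5 kcal/mol in toluene: the second counts as about the same as in the gas phase.

B: SMD raises the barrier by 1.1 kcal/mol in acetonitrile and raises it by 0.7 kcal/mol in toluene.

A: The conductor-like model and SMD lie within 0.5 kcal/mol of each other in the barrier, for each solvent.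

B: By charge is meant the IAO charge.

A: The labelled atoms are the ring atoms as drawn, namely C1 with its two methyl groups, the carbonyl carbon C9, the ring oxygen O4 and C3 with its aryl group; at them C1-C3 and O4-C9 break, and C1-C9 and C3-O4 each rise to a double bond.

B: At the transition state the labelled atoms bear 0.22 e more charge, signs aside, than at the reactant end of the path.

A: In every 100 steps computed alike whose labelled atoms bear over 0.10 e more charge, signs aside, at the transition state, acetonitrile in the conductor-like model lowers the barrier in 62, raises it in 17 and leaves it about the same in 21: this step belongs to the 17 with the higher barrier; in SMD acetonitrile raises this step's barrier.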